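`CC(C)[N+:6](=[CH2:9])[B-:3](F)(F)[CH2:5]/[CH:1]=[CH:2]/C`

What becomes of this boron adduct, bond by bond, and how far is the reaction energy of the step corrected?

Start with the ring of six atoms in which the bonds change, C2, C1, C5, B3, N6 and C9, and read it from the labelled reaction: `CC(C)[N+:6](=[CH2:9])[B-:3](F)(F)[CH2:5]/[CH:1]=[CH:2]/C>>CC(C)[N:6]([CH2:9][C@H:2](C)[CH:1]=[CH2:5])[B:3](F)F`.

As drawn, from left to right, this step is a transfer of the allyl group from boron to the imine carbon within the adduct of an allylborane with an imine, over a ring of six, giving an aminoborane.

The reactant is one uncharged molecule that carries two formal charges: N6 is drawn with a plus charge and B3 with a minus charge. N6 bears an isopropyl group and a double bond to C9, which is a methylene end. B3 bears two fluorines and holds the allyl chain through its methylene carbon C5. Further along that chain, C1 and C2 share a double bond drawn trans, and C2 carries a methyl group.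

The product is again one molecule, an aminoborane, and N6 and B3 have no formal charge on this side. One bond is new here, C2-C9, and one is gone, C5-B3. C1-C5 rises to a double bond, which makes C5 the methylene end of a terminal vinyl group. C2-C1 drops to a single bond, and N6-C9 drops to a single bond as well. C2 is a stereocentre in the product, with its configuration as drawn, and it carries the methyl group, the vinyl group and the new link to C9.

In this class one molecule becomes another; everything here is at B3LYP-D3(BJ)/def2-SVP in the gas phase, the geometries and harmonic frequencies too; both reaction energies are differences between the reactant and the product, each at its lowest located minimum, product side less reactant side.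

The electronic reaction energy of this step, -22.3 kcal/mol, becomes -20.5 kcal/mol with zero-point energy: the correction amounts to +1.8 kcal/mol.

Zero-point energy is what vibrations hold even at absolute zero; no molecule is gained or lost here, so the correction reflects stiffer or softer vibrations, not more or fewer of them.

Over all 14,077 computed steps in which one molecule becomes another, whatever their class, none larger than 26 non-hydrogen atoms, the median correction is 0.0 kcal/mol, four in five from -0.9 kcal/mol to +1.8 kcal/mol; for any such step of a class not counted here the electronic reaction energy stands as the estimate; margin 1.8 kcal/mol.

In this one class 42 steps are counted: median correction +1.8 kcal/mol, four fifths of them between +1.4 kcal/mol and +2.2 kcal/mol; this step lies inside that range.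

On a further step of the class the estimate of the reaction energy with zero-point energy is its electronic reaction energy plus 1.8 kcal/mol, give or take 0.4 kcal/mol, that range's farthest reach from its median; such a margin covers the correction alone and says nothing of how accurate either reaction energy is.

Here the rule by the count of molecules leaves -22.3 kcal/mol as it stands, and the calculation gives -20.5 kcal/mol: a gap of 1.8 kcal/mol, inside that rule's margin of 1.8 kcal/mol.

With the class's median, -22.3 kcal/mol plus 1.8 kcal/mol, the estimate for this step, -20.5 kcal/mol, meets the computed value to the tenth; of the two the class's rule lands nearer.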